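`C[N-:1][N+:4]#[C:3]c1ccc([N+](=O)[O-])cc1.C[C:7]#[C:2]C(F)F`

The ring in which the bonds change has five atoms, N1, N4, C3, C2 and C7, all taken from the labelled reaction `C[N-:1][N+:4]#[C:3]c1ccc([N+](=O)[O-])cc1.C[C:7]#[C:2]C(F)F>>C[n:1]1[n:4][c:3](-c2ccc([N+](=O)[O-])cc2)[c:2](C(F)F)[c:7]1C`. As drawn, from left to right, this step is a 1,3-dipolar cycloaddition of a nitrile imine to an alkyne. N1 bears a methyl group and the formal negative charge. N4 bears the formal positive charge and is joined to C3 by a triple bond, and C3 carries the nitrophenyl ring. The other molecule is an alkyne: its triple bond C2-C7 has a methyl group on C7 and a difluoromethyl group on C2. Two bonds form, C3-C2 and N1-C7, and they close the ring. The new ring in the product holds N1, N4, C3, C2 and C7, with the methyl group on N1 and the three substituents on the ring carbons.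

How high does the saddle point of this step stand? And which of the several numbers that belong to one and the same saddle point is meant by the barrier? What follows is electronic energy at ωB97M-V/def2-TZVP on geometries from B3LYP-D3(BJ)/def2-SVP in the gas phase wherever nothing else is named, with each barrier counted from the complex of the two partners. The calculation gives the step a barrier of 12.2 kcal/mol in electronic energy above the complex of the two partners at ωB97M-V/def2-TZVP//B3LYP-D3(BJ)/def2-SVP in the gas phase.

Each further kind of energy places the same saddle point anew. Zero-point energy comes next, and the step shows a barrier of 12.3 kcal/mol in electronic energy with zero-point energy above the complex of the two partners at ωB97M-V/def2-TZVP//B3LYP-D3(BJ)/def2-SVP in the gas phase. Going from electronic energy to electronic energy with zero-point energy at B3LYP-D3(BJ)/def2-SVP in the gas phase moves the barrier, counted from the complex of the two partners, by 0.1 kcal/mol, which counts as about the same.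

The enthalpy of activation is the difference in enthalpy between the saddle point and the starting minimum, which counts the zero-point and thermal energy of both along with the pressure-volume term. For this quantity the step has a barrier of 11.4 kcal/mol in enthalpy above the complex of the two partners at ωB97M-V/def2-TZVP//B3LYP-D3(BJ)/def2-SVP in the gas phase. Going from electronic energy to enthalpy at B3LYP-D3(BJ)/def2-SVP in the gas phase moves the barrier, counted from the complex of the two partners, by 0.8 kcal/mol, which counts as about the same.

Free energy with every mode treated as harmonic comes next, and here the step has a barrier of 14.8 kcal/mol in free energy (harmonic, 1 atm) above the complex of the two partners at ωB97M-V/def2-TZVP//B3LYP-D3(BJ)/def2-SVP in the gas phase. Going from electronic energy to free energy (harmonic, 1 atm) at B3LYP-D3(BJ)/def2-SVP in the gas phase raises the barrier, counted from the complex of the two partners, by 2.6 kcal/mol.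

What happens when the low modes receive their own treatment? The computed value is a barrier of 13.7 kcal/mol in free energy (low modes after Grimme, 1 atm) above the complex of the two partners at ωB97M-V/def2-TZVP//B3LYP-D3(BJ)/def2-SVP in the gas phase. Going from electronic energy to free energy (low modes after Grimme, 1 atm) at B3LYP-D3(BJ)/def2-SVP in the gas phase raises the barrier, counted from the complex of the two partners, by 1.5 kcal/mol.

The standard state is the remaining setting. With harmonic modes the step has a barrier of 14.8 kcal/mol in free energy (harmonic, 1 M) above the complex of the two partners at ωB97M-V/def2-TZVP//B3LYP-D3(BJ)/def2-SVP in the gas phase. With the low modes after Grimme it has a barrier of 13.7 kcal/mol in free energy (low modes after Grimme, 1 M) above the complex of the two partners at ωB97M-V/def2-TZVP//B3LYP-D3(BJ)/def2-SVP in the gas phase.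

Where does the step lead once the ring has closed? The path has a reaction energy of -105.2 kcal/mol in electronic energy between the minima at the two ends of the path at B3LYP-D3(BJ)/def2-SVP in the gas phase. The step has a reaction energy of -111.3 kcal/mol in electronic energy between the minima at the two ends of the path at ωB97M-V/def2-TZVP//B3LYP-D3(BJ)/def2-SVP in the gas phase.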